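`CO[c:1]1oc(=O)[cH:2][cH:8][cH:6]1.CS[C:9]#[CH:7]>>CO[C@@:1]12OC(=O)[C@@H:2]([CH:8]=[CH:6]1)[CH:7]=[C:9]2SC`

`CO[c:1]1oc(=O)[cH:2][cH:8][cH:6]1.FC(F)(F)[C:9]#[CH:7]>>CO[C@:1]12OC(=O)[C@H:2]([CH:8]=[CH:6]1)[CH:7]=[C:9]2C(F)(F)F`

Read from left to right, both reactions drawn here are of one class: each is a Diels-Alder reaction of a 2-pyrone with an alkyne.

What stays the same in the methylthio member and the trifluoromethyl member is the pyrone, a six-membered ring of five carbons and one oxygen that carries a ring carbonyl group and a methoxy group. The methoxy group stands on C1, next to the ring oxygen, and C2 lies next to the carbonyl carbon; C6 and C8 link C1 to C2 along the other side of the ring. The partner in each member is a terminal alkyne, with a hydrogen on C7 and a substituent on C9. In both reactions two bonds form: C2-C7 and C1-C9. No bond breaks. Within the pyrone, C2-C8 drops to a single bond, as does C6-C1, and C8-C6 rises to a double bond; C7-C9 goes from a triple to a double bond. The one group that is changed is the substituent on C9: the methylthio group in the methylthio member, attached through sulfur, and the trifluoromethyl group in the trifluoromethyl member, attached through carbon. It stands directly on a reacting atom, the one that gains the bond to C1. Each product is a bicyclic lactone in which three bridges join C1 and C2: the ring oxygen with the carbonyl carbon, C6 with C8, and C9 with C7.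

Each structure is the one optimised in the gas phase, with the solvent model added by a single-point calculation; the two barriers have the same kind of zero: the separated molecules; a gap is called only where it is larger than 1.0 kcal/mol; the numbers compared are electronic energies at B3LYP-D3(BJ)/def2-SVP.

In the gas phase the barrier is 15.9 kcal/mol for the methylthio member and 14.8 kcal/mol for the trifluoromethyl member: the trifluoromethyl member has the lower barrier, by 1.1 kcal/mol.

For the methylthio member the barrier in a conductor-like polarizable continuum model of acetonitrile is 18.0 kcal/mol, for the trifluoromethyl member it is 16.2 kcal/mol; the trifluoromethyl member's is the lower by 1.8 kcal/mol.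

The change from the gas phase to the conductor-like model of acetonitrile moves the methylthio member's barrier by +2.1 kcal/mol and the trifluoromethyl member's by +1.4 kcal/mol; the gap, the trifluoromethyl member's barrier less the methylthio member's, goes from -1.1 kcal/mol to -1.8 kcal/mol: a move of 0.7 kcal/mol.

Among 533 counted pairs that 315 reactions of the class form, a gap moves by 0.5 kcal/mol in the median where a barrier moves by 1.2 kcal/mol (sizes alone), and by 0.9 kcal/mol or less in eight pairs of ten; counted over the 344 pairs whose gap is called in the gas phase: the same order in the conductor-like model of acetonitrile in 308, the other order in none, too close to call in 36; this pair is among those counted.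

As for a further pair of this class, carry the gap over from the gas phase to the conductor-like model of acetonitrile unchanged and allow 0.9 kcal/mol, which covers eight cases of ten; a single barrier is another matter: its median move, 1.2 kcal/mol, is at least twice the gap's, 0.5 kcal/mol; the 0.9 kcal/mol comes from the spread of the gaps' moves and says nothing of the error of the continuum model.

For this pair the gap's move is 0.7 kcal/mol: within the 0.9 kcal/mol that covers eight cases of ten; the pair's order holds: the trifluoromethyl member has the lower barrier in the gas phase and in the conductor-like model of acetonitrile.

How often such an estimate holds was counted on some computed cases of the class; for further cases it may hold less often.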